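I start with what the forecaster could see. It had the two structures, the bonds that change, the level and the medium. It had no number from the calculation, neither an energy nor a distance. I begin at the same place.

I write the step down: `Cl[C:3]1=[CH:5]C[CH:9]=[CH:6]1.COC(OC)[CH:8]=[O:7]>>COC(OC)[C@@H:8]1[C@@H:5]2C[C@@H:9]([CH:6]=[C:3]2Cl)[O:7]1`.

The step drawn here, read from left to right, is a hetero-Diels-Alder reaction of a diene with a heterodienophile.

Partner A is `Cl[C:3]1=[CH:5]C[CH:9]=[CH:6]1`, which bears C3, C5, C6 and C9, and partner B is `COC([CH:8]=[O:7])OC`, which bears O7 and C8.

Now I read the drawing. Partner A is a five-membered ring. C3 bears the chlorine and sits between C5 and C6. C5 and C9 are the two ends of the diene, and a methylene group links them. In partner B, C8 bears the dimethoxymethyl group and is double-bonded to O7.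

Two bonds form: C5-C8 and C9-O7. C3-C6 rises to a double bond. C5-C3 and C6-C9 each drop to a single bond, and C8-O7 drops to a single bond as well. The chlorine stays on C3. That settles the bookkeeping.

Next comes the forecast, told as it ran. The forecaster reasoned that a carbonyl group would be a poor partner for a diene without a catalyst. It thought that the chlorine on C3 would slow the diene somewhat. It reasoned that the ring would lock the diene in its reactive conformation, and that this would keep the barrier from climbing too high. The forecaster argued that bringing two molecules together would add an entropy cost, and it guessed a free-energy barrier from all of this.

For the geometry, the forecaster reasoned that C5 would act as the nucleophilic end and C8 as the electrophilic end. It expected C5-C8 to be the shorter of the two new bonds at the transition state, and it expected C9-O7 to be clearly longer. The forecaster reasoned that one bond well on its way and the other still loose would put the transition state roughly midway along the path. It guessed a central transition state.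

I turn to the calculation, and I take the height of the climb first.

Unless something else is named, barriers are counted from the separated molecules and given in free energy (low modes after Grimme, 1 atm), in the gas phase, at ωB97M-V/def2-TZVP//B3LYP-D3(BJ)/def2-SVP. The path computed for this step runs through the exo saddle point.

For this step the calculation gives a barrier of 33.1 kcal/mol at ωB97M-V/def2-TZVP//B3LYP-D3(BJ)/def2-SVP in the gas phase, in free energy (low modes after Grimme, 1 atm), above the separated molecules.

The blind forecast of 29.0 kcal/mol for the barrier in free energy (low modes after Grimme, 1 atm) above the separated molecules at ωB97M-V/def2-TZVP//B3LYP-D3(BJ)/def2-SVP in the gas phase came out 4.1 kcal/mol too low.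

I note the other end of the step as well: a reaction energy of 4.0 kcal/mol at ωB97M-V/def2-TZVP//B3LYP-D3(BJ)/def2-SVP in the gas phase, in free energy (low modes after Grimme, 1 atm), between the separate, relaxed molecules of the two sides.

Which orbital pair do I look at? The gap from the HOMO of partner A to the LUMO of partner B at B3LYP-D3(BJ)/def2-SVP, 5.0 eV, is smaller than the gap from the HOMO of partner B to the LUMO of partner A at B3LYP-D3(BJ)/def2-SVP, 6.1 eV.

Now the saddle point itself. It carries a single imaginary frequency of 455i cm-1.

I take the carbon-carbon contact now. The optimised structure has C5-C8 at 1.92 Å at the transition state.

The forecast of 2.05 Å for C5-C8 came out 0.13 Å too long, which counts as a hit.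

Then I go to the oxygen end, where the structure shows C9-O7 at 2.19 Å.

The forecast of 2.35 Å for C9-O7 came out 0.16 Å too long.

For scale, the path ends with C5-C8 at 1.56 Å at the product end of the path and C9-O7 at 1.46 Å.

How far have the bonds come? I fix the convention. The charges are IAO charges and the bond orders are of Wiberg's kind, in the IAO basis, at B3LYP-D3(BJ)/def2-SVP.

The bond order of C9-O7 at the transition state, 0.28, is smaller than that of C5-C8, 0.52.

The diene frame carries a bond order of 1.39 for C3-C6 at the transition state, a bond order of 1.29 for C5-C3 and a bond order of 1.47 for C6-C9. On the aldehyde side stands a bond order of 1.42 for C8-O7.

Then the charge between the partners. Partner A has given up 0.29 e of charge at the transition state.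

Back to the two new bonds. C5-C8 stands at 54% of its change in bond order at the transition state, and C9-O7 stands at 30% of its change in bond order.

On average the two forming bonds stand at 42% of their change in bond order.

The blind forecast that the transition state would be central holds: the transition state is central.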